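`C[C:8]#[C:6]C.Fc1c(F)c(F)c([S:3][OH:1])c(F)c1F>>C/[CH:8]=[C:6](\C)[S@:3](c1c(F)c(F)c(F)c(F)c1F)=[O:1]`

`C[C:8]#[C:6]C.CC[S:3][OH:1]>>CC[S@@:3](/[C:6](C)=[CH:8]/C)=[O:1]`

Taken from left to right as drawn, the one reaction is a syn addition of a sulfenic acid to an alkyne over five centres, giving the vinyl sulfoxide and so is the other.

One group separates the two reactions: the pentafluorophenyl member bears a pentafluorophenyl ring on S3, and the ethyl member bears an ethyl group on that same atom. On the left-hand side of each stand two separate molecules: an alkyne, with C6 and C8 joined by a triple bond, and a sulfenic acid, in which S3 carries the varied group and O1, and O1 carries H1. On the right-hand side of each stands one molecule, a vinyl sulfoxide. The changes in bonding are the same for both members. The right-hand side has two bonds that the left-hand side lacks, C8-H1 and C6-S3, and O1-H1 is gone. C8-C6 is drawn as a triple bond on the left and as a double bond on the right; the sulfur-oxygen bond is drawn as a single bond on the left and as a double bond on the right. The varied group stands directly on S3, an atom whose bonds change, on both sides of each reaction: it is attached through a ring carbon in the pentafluorophenyl member and through a methylene carbon in the ethyl member. The five fluorine atoms stand further off, on the other five ring carbons, and the methyl end of the ethyl group stands further off, on the methylene carbon.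

Reaction energies are ranked with their signs, the more negative being the lower, and not ranked at 1.0 kcal/mol or less apart; reactants and products keep their gas-phase structures, and the solvent model is applied to these in a single-point calculation; only the medium changes; the reaction energies stay electronic and at B3LYP-D3(BJ)/def2-SVP; both reaction energies are defined alike: the difference between the separate, relaxed molecules of the two sides, with the left-hand side subtracted.

In the gas phase the pentafluorophenyl member shows a reaction energy of -19.3 kcal/mol, the ethyl member one of -22.6 kcal/mol; the difference comes to 3.3 kcal/mol, and the lower value belongs to the ethyl member.

In a conductor-like polarizable continuum model of toluene the reaction energy of the pentafluorophenyl member is -19.1 kcal/mol and that of the ethyl member -22.3 kcal/mol; the difference comes to 3.2 kcal/mol, and the lower value belongs to the ethyl member.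

The difference, the ethyl member's reaction energy less the pentafluorophenyl member's, is itself a reaction energy: that of a formal exchange, the ethyl member's reaction run forwards and the pentafluorophenyl member's run backwards.

The shifts from the gas phase to the conductor-like model of toluene are +0.2 kcal/mol (the pentafluorophenyl member) and +0.3 kcal/mol (the ethyl member); that takes the difference from -3.3 kcal/mol to -3.2 kcal/mol: a change of 0.1 kcal/mol.

From 172 reactions of this class 217 pairs were formed and counted: a reaction energy shifts by 0.5 kcal/mol in the median, a difference by 0.3 kcal/mol (sizes only); eight in ten differences change by 0.5 kcal/mol at most; ranking is possible in the gas phase for 144 pairs: in the conductor-like model of toluene the ranking comes out the same in 137, opposite in none, too close to call in 7; this pair was itself counted.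

If the pair is a new one of this class, the difference in the gas phase serves as the estimate in the conductor-like model of toluene, to within 0.5 kcal/mol eight times out of ten; the lower member stays the lower in 137 of 144 pairs that can be ranked; one reaction energy alone shifts by 0.5 kcal/mol in the median, more than the 0.3 kcal/mol of a difference but short of double; whether the continuum model is right in itself, these counts do not say.

In this pair the difference changes by 0.1 kcal/mol, within the rule's 0.5 kcal/mol; and the ethyl member keeps the lower reaction energy from the gas phase to the conductor-like model of toluene.

How often such an estimate holds was counted on some computed cases of the class; for further cases it may hold less often.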